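What could the forecaster see? The two structures, the list of bonds that change, the method and the medium. What it saw of the calculation's numbers: nothing. I start from the same place.

The reactant is `O=[C:5]1[CH:9]=[CH:6][C@@H:4]1O`. A ring of four carbons. C5 carries the carbonyl oxygen. C4 carries the hydroxyl group. C9 and C6 share the ring's double bond. The product is `O=[C:5]=[CH:9]/[CH:6]=[CH:4]/O`, an open chain. So the ring opens. C4-C5 breaks. C4-C6 rises to a double bond. C6-C9 drops to a single bond. C5-C9 rises to a double bond. Nothing else is made or lost.

Now the forecaster's line of thought. The forecaster reasoned that the carbonyl group on C5 already supplies the outer double bond of the product's cumulated end. It reasoned that the opening should therefore be easier than that of a ring lacking the carbonyl group. The forecaster argued that the hydroxyl oxygen on C4 could push a lone pair toward the breaking bond as the ring twists open. From this it expected a barrier below that of the parent ring ketone. For the breaking bond the forecaster pictured a stretch past a normal single bond but short of separation, because it thought the stretch would go in time with the shift of the double bonds. The forecaster assumed that the reaction energy would lie close to zero. It concluded that the saddle point should lie midway along the path.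

I turn to the calculation. I take the geometry to begin with. The optimised reactant has C4-C5 measuring 1.58 Å at the reactant end of the path. At the saddle point I find C4-C5 measuring 2.08 Å at the transition state. On that distance: the forecast of 2.15 Å for C4-C5 was 0.07 Å too long, which counts as a hit. The saddle point carries a single imaginary frequency of 642i cm-1, and the path runs in one stage.

Next question: how high is the climb? A convention is needed here: energies are given in electronic energy at B3LYP-D3(BJ)/def2-SVP in the gas phase, unless something else is named, and a barrier is counted from the minimum at the reactant end of the path. The ring opening has a barrier of 20.1 kcal/mol in electronic energy above the minimum at the reactant end of the path at B3LYP-D3(BJ)/def2-SVP in the gas phase. The blind forecast of 26.0 kcal/mol for the barrier in electronic energy above the minimum at the reactant end of the path at B3LYP-D3(BJ)/def2-SVP in the gas phase was 5.9 kcal/mol too high. The other side of the path ends with a reaction energy in electronic energy between the minima at the two ends of the path at B3LYP-D3(BJ)/def2-SVP in the gas phase that comes to -8.3 kcal/mol. At this level, the opening is more downhill than the forecaster assumed.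

Where on the path does the saddle point stand? I need bond orders for that. One note on terms: by bond order is meant the Wiberg bond order in the IAO basis, by charge the IAO charge. The breaking bond appears as C4-C5 with a bond order of 0.42 at the transition state. Counted as progress, C4-C5 stands at 55% of its change in bond order. The three remaining ring bonds read C4-C6 with a bond order of 1.29, C6-C9 with a bond order of 1.45 and C5-C9 with a bond order of 1.32. As to the place of the transition state, the blind forecast that the transition state would be central holds: the saddle point is central.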